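We have this on the board: `CC[C:1]#[N+:3][O-:9].CC(=O)N[C:2](C)=[CH2:7]>>CC[C:1]1=[N:3][O:9][CH2:7][C@:2]1(C)NC(C)=O`. Let us start with what sits on the reacting atoms. C1 carries an ethyl group and is drawn triply bonded to N3, which bears the positive charge and holds O9, the atom with the negative charge. In the other molecule, C2 carries a methyl group and the nitrogen of an acetyl amide, and C7 is a bare methylene end, doubly bonded to C2. Two bonds form, C1-C2 and O9-C7, while C1-N3 drops to a double bond and C2-C7 drops to a single bond. A five-membered ring closes in the product, and C2 keeps its methyl group and its amide nitrogen. The step drawn here, read from left to right, is a 1,3-dipolar cycloaddition of a nitrile oxide to an alkene.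

We optimise the saddle point and the minima on both sides at B3LYP-D3(BJ)/def2-SVP, in the gas phase. Every other level here is a single point on those structures. How high is the saddle point, and how far does that number differ from level to level? And what of the reaction energy? Unless something else is named, barriers are counted from the complex of the two partners and given in electronic energy, in the gas phase, at B3LYP-D3(BJ)/def2-SVP. The optimised structures give a 26.3 kcal/mol barrier in electronic energy above the complex of the two partners at B3LYP-D3(BJ)/def2-SVP in the gas phase. Alongside it we write a -23.8 kcal/mol reaction energy in electronic energy between the minima at the two ends of the path at B3LYP-D3(BJ)/def2-SVP in the gas phase.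

What do we find with the dispersion term taken out, on the basis set we began with? The calculation now has a 27.3 kcal/mol barrier in electronic energy above the complex of the two partners at B3LYP/def2-SVP//B3LYP-D3(BJ)/def2-SVP in the gas phase. Next to it stands a -23.0 kcal/mol reaction energy in electronic energy between the minima at the two ends of the path at B3LYP/def2-SVP//B3LYP-D3(BJ)/def2-SVP in the gas phase. At B3LYP-D3(BJ)/def2-SVP, in electronic energy, the D3(BJ) dispersion term moves the barrier, counted from the complex of the two partners, by 1.0 kcal/mol: the two values count as about the same.

Now we keep the dispersion term and change the basis set. On the board goes a 24.4 kcal/mol barrier in electronic energy above the complex of the two partners at B3LYP-D3(BJ)/6-31G(d)//B3LYP-D3(BJ)/def2-SVP in the gas phase, with a -28.0 kcal/mol reaction energy in electronic energy between the minima at the two ends of the path at B3LYP-D3(BJ)/6-31G(d)//B3LYP-D3(BJ)/def2-SVP in the gas phase. Going from B3LYP-D3(BJ)/def2-SVP to B3LYP-D3(BJ)/6-31G(d)//B3LYP-D3(BJ)/def2-SVP, in electronic energy in the gas phase, lowers the barrier, counted from the complex of the two partners, by 1.9 kcal/mol. The third basis set brings a 26.3 kcal/mol barrier in electronic energy above the complex of the two partners at B3LYP-D3(BJ)/def2-TZVP//B3LYP-D3(BJ)/def2-SVP in the gas phase, with a -22.6 kcal/mol reaction energy in electronic energy between the minima at the two ends of the path at B3LYP-D3(BJ)/def2-TZVP//B3LYP-D3(BJ)/def2-SVP in the gas phase. Going from B3LYP-D3(BJ)/def2-SVP to B3LYP-D3(BJ)/def2-TZVP//B3LYP-D3(BJ)/def2-SVP, in electronic energy in the gas phase, moves the barrier, counted from the complex of the two partners, by 0.0 kcal/mol: the two values count as about the same.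

A second functional enters now, and we take it on the basis set we began with. For these structures we write down a 29.3 kcal/mol barrier in electronic energy above the complex of the two partners at ωB97X-D/def2-SVP//B3LYP-D3(BJ)/def2-SVP in the gas phase, beside a -31.1 kcal/mol reaction energy in electronic energy between the minima at the two ends of the path at ωB97X-D/def2-SVP//B3LYP-D3(BJ)/def2-SVP in the gas phase. Going from B3LYP-D3(BJ)/def2-SVP to ωB97X-D/def2-SVP//B3LYP-D3(BJ)/def2-SVP, in electronic energy in the gas phase, raises the barrier, counted from the complex of the two partners, by 3.0 kcal/mol. One last basis set remains. Here we come to a 28.5 kcal/mol barrier in electronic energy above the complex of the two partners at ωB97X-D/6-311+G(d,p)//B3LYP-D3(BJ)/def2-SVP in the gas phase, beside a -31.2 kcal/mol reaction energy in electronic energy between the minima at the two ends of the path at ωB97X-D/6-311+G(d,p)//B3LYP-D3(BJ)/def2-SVP in the gas phase. Going from B3LYP-D3(BJ)/def2-SVP to ωB97X-D/6-311+G(d,p)//B3LYP-D3(BJ)/def2-SVP, in electronic energy in the gas phase, raises the barrier, counted from the complex of the two partners, by 2.2 kcal/mol.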